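Let us put on the board what the forecaster could see, and what it could see nothing of. It had the drawn structures, the list of bonds that change, and the question. No energy and no geometry from the calculation was in front of it.

The reactant is `C[C:9](N)([NH2:8])[CH2:7][CH:6]=[CH2:3]`. C9 carries a methyl group, two amino groups and the methylene C7, and C7 leads on to the alkene carbons C6 and C3. The products are `[H]/[N:8]=[C:9](\C)N` and `[CH3:3][CH:6]=[CH2:7]`. Reading one side against the other, C3-H8 forms, N8-H8 breaks and C9-C7 breaks. In the drawings C9-N8 rises to a double bond, C6-C7 rises to a double bond, and C3-C6 drops to a single bond. The reacting atoms N8, C9, C7, C6, C3 and H8 close a ring of six atoms at the transition state.

Now the forecast. The forecaster reasoned that the second amino group on C9 would stabilize the developing carbon-nitrogen double bond. It reasoned that this help should pull the barrier down. The forecaster argued on the other side that a nitrogen-hydrogen bond has to be cleaved and that H8 would have to travel over a long arc to reach C3. It expected these costs to keep the barrier up, and its guessed barrier weighed the two sides against each other.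

On geometry, the forecaster pictured the carbon-carbon bond as already much stretched at the saddle point. It expected H8 to sit roughly midway between N8 and C3. The forecaster judged that bond breaking and bond making would both be partly done, and that neither fragment would yet look like its final form. From this it guessed a transition state in the middle of the path.

So much for what the structures suggested to it. We turn to the geometry that the calculation gives. In the starting minimum we find C9-C7 at 1.57 Å at the reactant end of the path and N8-H8 at 1.02 Å. The saddle point shows C3-H8 at 1.67 Å and N8-H8 at 1.14 Å and C9-C7 at 2.54 Å at the transition state. For the new bond to carbon, the calculation gives C3-H8 at 1.10 Å at the product end of the path.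

How far has each bond gone? A word on terms: by bond order is meant the Wiberg bond order in the IAO basis, by charge the IAO charge, at B3LYP-D3(BJ)/def2-SVP. For the carbon-carbon bond, C9-C7 stands at 76% of its change in bond order at the transition state. For the two bonds to the migrating hydrogen, N8-H8 stands at 30% of its change in bond order, and C3-H8 stands at 25% of its change in bond order. Setting the two breaking bonds side by side, the bond order of N8-H8 at the transition state, 0.65, is larger than that of C9-C7, 0.23. On the sequence, along the path C9-C7 changes before N8-H8, and along the path N8-H8 and C3-H8 change together. As for the shape of the whole event, along the path the bonds change in one stage. Averaged over the ring, the three forming and breaking bonds have made 44% of their change in bond order on average at the transition state, and the calculation gives a synchronicity of 0.64 at the transition state.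

What do the charges do on the way? On the carbon that departs from C9, the calculation gives a charge of -0.27 e on C7 at the reactant end of the path and a charge of -0.42 e on C7 at the transition state. On the carbon that receives H8, it gives a charge of -0.30 e on C3 at the reactant end of the path and a charge of -0.46 e on C3 at the transition state.

Now we need energies, and a convention for them: what follows is electronic energy at ωB97M-V/def2-TZVP on geometries from B3LYP-D3(BJ)/def2-SVP in the gas phase wherever nothing else is named, with each barrier counted from the minimum at the reactant end of the path. For the climb to the six-membered saddle point the calculation gives a barrier of 44.1 kcal/mol in electronic energy above the minimum at the reactant end of the path at ωB97M-V/def2-TZVP//B3LYP-D3(BJ)/def2-SVP in the gas phase. For the balance between the two ends it gives a reaction energy of 0.1 kcal/mol in electronic energy between the minima at the two ends of the path at ωB97M-V/def2-TZVP//B3LYP-D3(BJ)/def2-SVP in the gas phase.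

We go through the items one at a time. On the barrier: the blind forecast of 40.0 kcal/mol for the barrier in electronic energy above the minimum at the reactant end of the path at ωB97M-V/def2-TZVP//B3LYP-D3(BJ)/def2-SVP in the gas phase came out 4.1 kcal/mol too low. On the nitrogen-hydrogen distance: the blind forecast of 1.30 Å for N8-H8 at the transition state came out 0.16 Å too long. On the carbon-carbon distance: the forecast of 2.15 Å for C9-C7 came out 0.39 Å too short. On the place of the saddle point along the path: the blind forecast that the transition state would be central holds: the saddle point is central.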